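Three bonds are at stake in `CN(C)C(=O)[C:5]1=[CH:4][CH2:8][CH:7]=[C:11](C)[CH2:10]1>>CN(C)C(=O)[c:5]1[cH:4][cH:8][cH:7][c:11](C)[cH:10]1.[H][H]`: H8-H10 forms, H8-C8 breaks and C10-H10 breaks. As drawn, from left to right, this step is a loss of dihydrogen from a cyclohexa-1,4-diene to an arene. H8 is bonded to C8 and H10 to C10, and these two ring carbons each give up a hydrogen. C7-C11 and C5-C4 are drawn as double bonds in the reactant.

What has to be settled before anyone quotes a height for this one saddle point? Which kind of energy is meant? Counted from which structure? With which functional and basis set, and in which medium? A figure handed over without those answers cannot be checked. The setting, unless another is named: electronic energy, ωB97M-V/def2-TZVP//B3LYP-D3(BJ)/def2-SVP, the gas phase; a barrier is measured from the reactant at its lowest located minimum. The saddle point lies at a 49.5 kcal/mol barrier above the reactant at its lowest located minimum, in electronic energy at ωB97M-V/def2-TZVP//B3LYP-D3(BJ)/def2-SVP in the gas phase.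

What happens once the zero-point energy is included? The saddle point then stands at a 45.0 kcal/mol barrier above the reactant at its lowest located minimum, in electronic energy with zero-point energy at ωB97M-V/def2-TZVP//B3LYP-D3(BJ)/def2-SVP in the gas phase. And in enthalpy? The calculation places it at a 44.5 kcal/mol barrier above the reactant at its lowest located minimum, in enthalpy at ωB97M-V/def2-TZVP//B3LYP-D3(BJ)/def2-SVP in the gas phase. Free energy brings a 45.6 kcal/mol barrier above the reactant at its lowest located minimum, in free energy (harmonic, 1 atm) at ωB97M-V/def2-TZVP//B3LYP-D3(BJ)/def2-SVP in the gas phase.

Does that figure depend on how the soft vibrations are handled? The treatment of low modes after Grimme gives each vibration an entropy between that of a harmonic oscillator and that of a free rotor, the softer the vibration, the closer to the rotor, while zero-point energy and enthalpy stay harmonic. With that treatment the figure is a 45.4 kcal/mol barrier above the reactant at its lowest located minimum, in free energy (low modes after Grimme, 1 atm) at ωB97M-V/def2-TZVP//B3LYP-D3(BJ)/def2-SVP in the gas phase. And the standard state? The harmonic treatment has a 45.6 kcal/mol barrier above the reactant at its lowest located minimum, in free energy (harmonic, 1 M) at ωB97M-V/def2-TZVP//B3LYP-D3(BJ)/def2-SVP in the gas phase, and the treatment after Grimme has a 45.4 kcal/mol barrier above the reactant at its lowest located minimum, in free energy (low modes after Grimme, 1 M) at ωB97M-V/def2-TZVP//B3LYP-D3(BJ)/def2-SVP in the gas phase.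

A sceptic next asks about the method itself. Level after level on the same structures (the saddle point and the minima on both sides, from B3LYP-D3(BJ)/def2-SVP), the barrier in electronic energy above the reactant at its lowest located minimum in the gas phase reads 45.7 kcal/mol at B3LYP-D3(BJ)/def2-SVP, 48.4 kcal/mol at B3LYP-D3(BJ)/6-31G(d), 50.7 kcal/mol at ωB97X-D/def2-SVP, 51.1 kcal/mol at ωB97X-D/def2-TZVP and 49.5 kcal/mol at ωB97M-V/def2-TZVP. How far does each stand from the geometry's own level? With B3LYP-D3(BJ)/def2-SVP as the reference, B3LYP-D3(BJ)/6-31G(d)//B3LYP-D3(BJ)/def2-SVP gives a barrier, counted from the reactant at its lowest located minimum, that is 2.7 kcal/mol higher, in electronic energy in the gas phase. Next, with B3LYP-D3(BJ)/def2-SVP as the reference, ωB97X-D/def2-SVP//B3LYP-D3(BJ)/def2-SVP gives a barrier, counted from the reactant at its lowest located minimum, that is 5.0 kcal/mol higher, in electronic energy in the gas phase. Then, with B3LYP-D3(BJ)/def2-SVP as the reference, ωB97X-D/def2-TZVP//B3LYP-D3(BJ)/def2-SVP gives a barrier, counted from the reactant at its lowest located minimum, that is 5.4 kcal/mol higher, in electronic energy in the gas phase.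

What about a surrounding medium? Going from the gas phase to a conductor-like polarizable continuum model of acetonitrile at B3LYP-D3(BJ)/def2-SVP, in electronic energy, moves the barrier, counted from the reactant at its lowest located minimum, by 0.3 kcal/mol, which counts as about the same, and going from the gas phase to the SMD (solvation model based on density) continuum model of acetonitrile at B3LYP-D3(BJ)/def2-SVP, in electronic energy, moves the barrier, counted from the reactant at its lowest located minimum, by 0.0 kcal/mol, which counts as about the same. Going from the gas phase to a conductor-like polarizable continuum model of toluene at B3LYP-D3(BJ)/def2-SVP, in electronic energy, moves the barrier, counted from the reactant at its lowest located minimum, by 0.1 kcal/mol, which counts as about the same, and going from the gas phase to the SMD (solvation model based on density) continuum model of toluene at B3LYP-D3(BJ)/def2-SVP, in electronic energy, moves the barrier, counted from the reactant at its lowest located minimum, by 0.2 kcal/mol, which counts as about the same.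

Where does the step lead? The step shows a -1.9 kcal/mol reaction energy between the minima at the two ends of the path, in electronic energy at B3LYP-D3(BJ)/def2-SVP in the gas phase. The step has a 1.8 kcal/mol reaction energy between the minima at the two ends of the path, in electronic energy at ωB97M-V/def2-TZVP//B3LYP-D3(BJ)/def2-SVP in the gas phase.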